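`CCC/[C:1](=[CH:6]\COC[CH:8]=[CH2:4])[CH:3]=[CH2:7]`

Notes to self on this one, starting from what is drawn. C1 carries a propyl group. C6 carries a three-atom ether tether, and C8 stands at the other end of that tether, with C4 as its terminal methylene. C7 is a methylene end on C3, and C3 is joined to C1.

The step as drawn: `CCC/[C:1](=[CH:6]\COC[CH:8]=[CH2:4])[CH:3]=[CH2:7]>>CCC[C:1]1=[CH:3][CH2:7][CH2:4][C@H:8]2COC[C@H:6]21`.

The step drawn here, read from left to right, is an intramolecular Diels-Alder reaction.

Two bonds form, C6-C8 and C7-C4. C1-C3 rises to a double bond, while C6-C1, C3-C7 and C8-C4 each drop to a single bond. The product has a five-membered ring holding the oxygen, fused to a six-membered ring.

From the structures alone, what should happen? The forecaster reasoned that neither partner carried a polarising group, and that the tether would set any unevenness. It expected C6-C8 to change before C7-C4, since the short tether would hold C6 and C8 close together. C7-C4 should still form in the same event, with a single transition state and no intermediate. The forecaster judged that the transition state would be central, with a strongly exothermic step forming two sigma bonds from two pi bonds. The barrier should reflect an unactivated alkene, a simply alkylated diene and some cost in bringing the short tether into the cis arrangement.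

Now the path. The setting, unless another is named: electronic energy, B3LYP-D3(BJ)/def2-SVP, the gas phase, with a barrier measured from the minimum at the reactant end of the path. Bond orders are Wiberg bond orders in the IAO basis.

Bonds to watch: C6-C8 and C7-C4. 4% into the stretch of the path in which the bonds change, the electronic energy at B3LYP-D3(BJ)/def2-SVP in the gas phase stands at 8.9 kcal/mol above the minimum at the reactant end of the path; C6-C8 is 2.64 Å long (bond order 0.05), C7-C4 is 2.82 Å long (0.06).

Where does the transition state lie? The transition state comes at 48% of the stretch of the path in which the bonds change. The blind forecast that the transition state would be central does not hold: judged by how far the bond changes have come at the transition state, 33% on average (under 40% early, over 60% late), the transition state is early; the per cent of the stretch says where it lies on the way, which is another measure.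

Do C6-C8 and C7-C4 change together or one after the other? The blind forecast that C6-C8 would change before C7-C4 along the path does not hold: along the path C7-C4 and C6-C8 change together. At the transition state, C7-C4 and C6-C8 are about equally far along. C6-C8 has made half of its change by 59% of the stretch of the path in which the bonds change; C7-C4 has made half of its change by 56% of that stretch.

How many stages does the path have? The blind forecast that the path would run in one stage holds: the path runs in one stage.

How high is the climb? It comes out as a barrier of 21.9 kcal/mol in electronic energy above the minimum at the reactant end of the path at ωB97M-V/def2-TZVP//B3LYP-D3(BJ)/def2-SVP in the gas phase. The path itself has a barrier of 17.1 kcal/mol in electronic energy above the minimum at the reactant end of the path at B3LYP-D3(BJ)/def2-SVP in the gas phase. The blind forecast of 25.0 kcal/mol for the barrier in electronic energy above the minimum at the reactant end of the path at B3LYP-D3(BJ)/def2-SVP in the gas phase turned out 7.9 kcal/mol too high.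

Back to C6-C8 and C7-C4 on the far side of the barrier. 75% into the stretch of the path in which the bonds change, the electronic energy at B3LYP-D3(BJ)/def2-SVP in the gas phase stands at 2.4 kcal/mol above the minimum at the reactant end of the path; C6-C8 is 1.97 Å long (bond order 0.71), C7-C4 is 1.95 Å long (0.79).

The path goes on beyond the point at 75% of that stretch: the energy there is still 40.8 kcal/mol above the minimum at the product end of the path. The calculation gives a -38.4 kcal/mol reaction energy in electronic energy between the minima at the two ends of the path at B3LYP-D3(BJ)/def2-SVP in the gas phase.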